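In `C/[N:3]=[N+:2](\C)[N-:8]c1cccc(Cl)c1.Cl[C:5]#[CH:1]>>C[N:3]1[N:2](C)[N:8](c2cccc(Cl)c2)[CH:1]=[C:5]1Cl`, the reacting atoms carry different groups. N3 bears a methyl group and is drawn double-bonded to N2, which bears a second methyl group and the formal positive charge. N8, joined to N2, holds the formal negative charge and a chlorophenyl group with its chlorine in the meta position. On the other partner, C5 bears a chlorine atom and C1 a hydrogen, with a triple bond between them. Two bonds form, N3-C5 and N8-C1, so the carbon with the chlorine ends up next to N3 and the carbon with the hydrogen next to N8. The product holds a five-membered ring of N3, N2, N8, C1 and C5, in which N3-N2 drops to a single bond and C5-C1 is a double bond. The step drawn here, read from left to right, is a 1,3-dipolar cycloaddition of an azimine to an alkyne.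

The saddle point of this step and the minima on both sides were optimised at B3LYP-D3(BJ)/def2-SVP in gas phase. At the saddle point, the reacting atoms form a ring of five atoms. Every other level named below is a single point on those structures. How high is the barrier at each level, what reaction energy goes with it, and how far does each barrier differ from the one at the level of the optimisation? What follows is electronic energy at B3LYP-D3(BJ)/def2-SVP in the gas phase wherever nothing else is named, with each barrier counted from the separated molecules. The calculation puts the step at a barrier of 11.5 kcal/mol in electronic energy above the separated molecules at B3LYP-D3(BJ)/def2-SVP in the gas phase. The two sides of the step are separated by a reaction energy of -61.2 kcal/mol in electronic energy between the separate, relaxed molecules of the two sides at B3LYP-D3(BJ)/def2-SVP in the gas phase.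

Three other levels remain, and the first differs from the level of the optimisation in its basis set alone. Here the step has a barrier of 10.5 kcal/mol in electronic energy above the separated molecules at B3LYP-D3(BJ)/6-31G(d)//B3LYP-D3(BJ)/def2-SVP in the gas phase. The two sides now stand at a reaction energy of -61.4 kcal/mol in electronic energy between the separate, relaxed molecules of the two sides at B3LYP-D3(BJ)/6-31G(d)//B3LYP-D3(BJ)/def2-SVP in the gas phase. How large is the shift in the barrier? Going from B3LYP-D3(BJ)/def2-SVP to B3LYP-D3(BJ)/6-31G(d)//B3LYP-D3(BJ)/def2-SVP, in electronic energy in the gas phase, lowers the barrier, counted from the separated molecules, by 1.1 kcal/mol.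

The next level shares that basis set under another functional. The saddle point now comes out at a barrier of 12.6 kcal/mol in electronic energy above the separated molecules at M06-2X/6-31G(d)//B3LYP-D3(BJ)/def2-SVP in the gas phase. For the two sides, this single point yields a reaction energy of -65.8 kcal/mol in electronic energy between the separate, relaxed molecules of the two sides at M06-2X/6-31G(d)//B3LYP-D3(BJ)/def2-SVP in the gas phase. What is the shift this time? Going from B3LYP-D3(BJ)/def2-SVP to M06-2X/6-31G(d)//B3LYP-D3(BJ)/def2-SVP, in electronic energy in the gas phase, raises the barrier, counted from the separated molecules, by 1.1 kcal/mol.

The last level returns to the basis set of the optimisation under a third functional. It assigns the step a barrier of 14.6 kcal/mol in electronic energy above the separated molecules at ωB97X-D/def2-SVP//B3LYP-D3(BJ)/def2-SVP in the gas phase. Its figure for the two sides is a reaction energy of -68.2 kcal/mol in electronic energy between the separate, relaxed molecules of the two sides at ωB97X-D/def2-SVP//B3LYP-D3(BJ)/def2-SVP in the gas phase. And the shift in the barrier for this last level? Going from B3LYP-D3(BJ)/def2-SVP to ωB97X-D/def2-SVP//B3LYP-D3(BJ)/def2-SVP, in electronic energy in the gas phase, raises the barrier, counted from the separated molecules, by 3.1 kcal/mol. Outside that comparison, ωB97M-V/def2-TZVP, which benchmarks usually find more accurate, gives this step a barrier of 15.3 kcal/mol and a reaction energy of -62.8 kcal/mol on the same geometries.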